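How high is the barrier for `N#C[C:3]1(C#N)[CH2:2][N:4]1c1ccncc1>>N#C[C-:3](C#N)[N+:4](c1ccncc1)=[CH2:2]`, and how much does that number depend on the level of theory?

Start with the bonds. C3-C2 breaks, and N4-C2 rises to a double bond. Now read the left-hand structure. It holds a three-membered ring of one nitrogen and two carbons. The carbon with the two cyano groups is C3, the methylene carbon is C2, and the nitrogen, N4, also carries the pyridine ring. On the right the ring is open: C3 has a formal negative charge, N4 has a formal positive charge, and C2 is the methylene end of the double bond. As drawn, from left to right, this step is a ring opening of an aziridine to an azomethine ylide.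

The saddle point between these two structures and the minima on both sides were optimised at B3LYP-D3(BJ)/def2-SVP. Every other level named below is a single point on those same structures. Three things are open. How high does the saddle point stand above the reactant at the geometry's own level? What does each other level give for that barrier? And what energy separates the two sides of the step?

Unless something else is named, an energy here is an electronic energy at B3LYP-D3(BJ)/def2-SVP in the gas phase, and a barrier is counted from the reactant at its lowest located minimum. The geometry's own level puts the saddle point at a barrier of 25.2 kcal/mol in electronic energy above the reactant at its lowest located minimum at B3LYP-D3(BJ)/def2-SVP in the gas phase. Now the single points, on the same structures. The first one gives a barrier of 26.3 kcal/mol in electronic energy above the reactant at its lowest located minimum at B3LYP/6-31G(d)//B3LYP-D3(BJ)/def2-SVP in the gas phase. Keeping the level of the geometry and changing only its basis set gives a barrier of 25.7 kcal/mol in electronic energy above the reactant at its lowest located minimum at B3LYP-D3(BJ)/def2-TZVP//B3LYP-D3(BJ)/def2-SVP in the gas phase. A different functional, in the basis set of that last single point, gives a barrier of 33.7 kcal/mol in electronic energy above the reactant at its lowest located minimum at M06-2X/def2-TZVP//B3LYP-D3(BJ)/def2-SVP in the gas phase. A further functional in that basis set gives a barrier of 33.5 kcal/mol in electronic energy above the reactant at its lowest located minimum at ωB97M-V/def2-TZVP//B3LYP-D3(BJ)/def2-SVP in the gas phase. The last single point, in the basis set of the geometry, gives a barrier of 31.3 kcal/mol in electronic energy above the reactant at its lowest located minimum at ωB97X-D/def2-SVP//B3LYP-D3(BJ)/def2-SVP in the gas phase.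

Now the product against the reactant, level by level in the same order. The geometry's own level gives a reaction energy of 1.0 kcal/mol in electronic energy between the separate, relaxed molecules of the two sides at B3LYP-D3(BJ)/def2-SVP in the gas phase, and the first single point gives a reaction energy of 3.3 kcal/mol in electronic energy between the separate, relaxed molecules of the two sides at B3LYP/6-31G(d)//B3LYP-D3(BJ)/def2-SVP in the gas phase. With the changed basis set comes a reaction energy of 0.3 kcal/mol in electronic energy between the separate, relaxed molecules of the two sides at B3LYP-D3(BJ)/def2-TZVP//B3LYP-D3(BJ)/def2-SVP in the gas phase. The next single point gives a reaction energy of 8.5 kcal/mol in electronic energy between the separate, relaxed molecules of the two sides at M06-2X/def2-TZVP//B3LYP-D3(BJ)/def2-SVP in the gas phase, and the one after it gives a reaction energy of 9.1 kcal/mol in electronic energy between the separate, relaxed molecules of the two sides at ωB97M-V/def2-TZVP//B3LYP-D3(BJ)/def2-SVP in the gas phase. The last one gives a reaction energy of 8.1 kcal/mol in electronic energy between the separate, relaxed molecules of the two sides at ωB97X-D/def2-SVP//B3LYP-D3(BJ)/def2-SVP in the gas phase.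

Finally, set each barrier beside the one at the geometry's own level, keeping the order of the single points. First, going from B3LYP-D3(BJ)/def2-SVP to B3LYP/6-31G(d)//B3LYP-D3(BJ)/def2-SVP, in electronic energy in the gas phase, raises the barrier, counted from the reactant at its lowest located minimum, by 1.2 kcal/mol. With the changed basis set, going from B3LYP-D3(BJ)/def2-SVP to B3LYP-D3(BJ)/def2-TZVP//B3LYP-D3(BJ)/def2-SVP, in electronic energy in the gas phase, moves the barrier, counted from the reactant at its lowest located minimum, by 0.5 kcal/mol, which counts as about the same. For the next functional, going from B3LYP-D3(BJ)/def2-SVP to M06-2X/def2-TZVP//B3LYP-D3(BJ)/def2-SVP, in electronic energy in the gas phase, raises the barrier, counted from the reactant at its lowest located minimum, by 8.5 kcal/mol. For the one after it, going from B3LYP-D3(BJ)/def2-SVP to ωB97M-V/def2-TZVP//B3LYP-D3(BJ)/def2-SVP, in electronic energy in the gas phase, raises the barrier, counted from the reactant at its lowest located minimum, by 8.3 kcal/mol. And for the last single point, going from B3LYP-D3(BJ)/def2-SVP to ωB97X-D/def2-SVP//B3LYP-D3(BJ)/def2-SVP, in electronic energy in the gas phase, raises the barrier, counted from the reactant at its lowest located minimum, by 6.1 kcal/mol.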